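What happens at each atom in this step, and what becomes of its barrier?

Take it slowly, starting from the drawing, `CC[n:7]1[n:5][c:4](C2CCC2)[o:6][c:2]1=O>>CC[N-:7][N+:5]#[C:4]C1CCC1.O=[C:2]=[O:6]`, where an ethyl group sits on N7, a cyclobutyl group sits on C4, and C2 carries a carbonyl oxygen outside the ring. As drawn, from left to right, this step is a loss of carbon dioxide from a 1,3,4-oxadiazol-2(3H)-one to a nitrile imine. The reactant, `CC[n:7]1[n:5][c:4](C2CCC2)[o:6][c:2]1=O`, is a five-membered ring in which N7, N5, C4, O6 and C2 stand in that sequence, with C2 closing back onto N7. The ring has a double bond between C4 and N5, and O6 joins C4 to C2. Two bonds break in the step: C4-O6 breaks, and N7-C2 breaks. The fragment that leaves holds C2, O6 and the carbonyl oxygen: this is `O=[C:2]=[O:6]`, in which C2-O6 rises to a double bond. The other product, `CC[N-:7][N+:5]#[C:4]C1CCC1`, is an open chain. There the link between C4 and N5 is drawn as a triple bond. N5 bears a positive formal charge, and N7 bears a negative one.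

Every barrier here is an electronic energy at B3LYP-D3(BJ)/def2-SVP; every structure stays as optimised in the gas phase; a solvent model changes the energy alone; a barrier is counted from the reactant at its lowest located minimum. From the gas phase to a conductor-like polarizable continuum model of acetonitrile this step's barrier goes from 51.9 kcal/mol to 47.0 kcal/mol; the shift with the change of medium is -4.9 kcal/mol. Looking at all 111 counted steps of this class, eight of ten shifts lie from -5.4 kcal/mol to -2.7 kcal/mol, around a median of -4.0 kcal/mol; this step, itself counted, lies within that span. With a further step of the class in view, take 4.0 kcal/mol off the value in the gas phase, and the result estimates that step's barrier in the conductor-like model of acetonitrile, in most cases within 1.4 kcal/mol (so far does the span reach from its median); the margin tells how well the one medium's barrier can stand in for the other's, nothing on the continuum model's accuracy. Carried out on this step, the rule gives 51.9 kcal/mol less 4.0 kcal/mol, that is 47.9 kcal/mol; the barrier computed in the conductor-like model of acetonitrile is 47.0 kcal/mol; the gap, 0.9 kcal/mol, lies inside the margin; without the 4.0 kcal/mol of the rule the gap is 4.9 kcal/mol.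

How often such an estimate holds was counted on some computed cases of the class; for further cases it may hold less often.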